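Which groups sit on the reacting atoms in `C1CC[CH:2]=[C:4]([CH:7]=[CH2:5])C1.CC(=O)[C:8]#[CH:3]>>CC(=O)[C:8]1=[CH:3][CH2:5][CH:7]=[C:4]2CCCC[C@@H:2]21`? C2 carries one hydrogen and belongs to the six-membered ring. C4, its double-bonded neighbour in that ring, carries the vinyl arm, made of C7 and the methylene end C5. On the other molecule, C3 carries one hydrogen and C8 carries the acetyl group.

What must change on paper? Two bonds must form, C5-C3 and C2-C8. C4-C2 drops to a single bond, C5-C7 drops to a single bond, and C7-C4 rises to a double bond. C3-C8 is a triple bond as drawn and stands as a double bond in the product. The new ring of the product holds six atoms: C2, C4, C7, C5, C3 and C8.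

As drawn, from left to right, this step is a Diels-Alder reaction with an alkyne as the dienophile.

Turning an acyl group about its bond to the alkyne carbon can give more than one saddle point, and only one of them is given here, so its barrier is not shown to be the lowest; in a check of twelve reactions of ester and ketone alkynes (b3lyp-d3bj with def2-svp, three starts each, one group turned) two or three were found, the next about as high as the lowest on ten.

How high should the climb be, judging from the structures alone? The forecaster reasoned that the acetyl group would lower the acceptor orbital of the alkyne. It reasoned that the alkyl branches on C2 and C4 would raise the donor orbital of the diene. Costs were expected from twisting the diene into its cisoid form, from C2 becoming a tertiary centre, and from an alkyne being a reluctant partner. And how far down should the product lie? The forecaster reasoned that trading one pi bond of the alkyne and one of the diene for two sigma bonds should run strongly downhill. An alkyne would release more energy here than an alkene, in the forecaster's view. It expected a penalty at the fused ring junction.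

Before any number can mean anything, its terms have to be known. Unless something else is named, barriers are counted from the separated molecules and given in electronic energy, in the gas phase, at ωB97M-V/def2-TZVP//B3LYP-D3(BJ)/def2-SVP. On those terms the calculation arrives at an 18.2 kcal/mol barrier at ωB97M-V/def2-TZVP//B3LYP-D3(BJ)/def2-SVP in the gas phase, in electronic energy, above the separated molecules. The blind forecast of 17.0 kcal/mol for the barrier in electronic energy above the separated molecules at ωB97M-V/def2-TZVP//B3LYP-D3(BJ)/def2-SVP in the gas phase was 1.2 kcal/mol too low, which counts as a hit.

Is a bare electronic energy the whole answer, though? Next comes a 19.3 kcal/mol barrier at ωB97M-V/def2-TZVP//B3LYP-D3(BJ)/def2-SVP in the gas phase, in electronic energy with zero-point energy, above the separated molecules. Passing to enthalpy, the calculation has an 18.8 kcal/mol barrier at ωB97M-V/def2-TZVP//B3LYP-D3(BJ)/def2-SVP in the gas phase, in enthalpy, above the separated molecules. What happens once two molecules have to become one in a free energy? The count now stands at a 31.8 kcal/mol barrier at ωB97M-V/def2-TZVP//B3LYP-D3(BJ)/def2-SVP in the gas phase, in free energy (harmonic, 1 atm), above the separated molecules. How much hangs on the treatment of the low modes? Handled after Grimme, they give a 32.8 kcal/mol barrier at ωB97M-V/def2-TZVP//B3LYP-D3(BJ)/def2-SVP in the gas phase, in free energy (low modes after Grimme, 1 atm), above the separated molecules.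

One choice is still open. The standard state of a free energy for dissolved species is the reference concentration at which every molecule is counted, in place of a reference gas pressure. With that molar reference the harmonic treatment has a 29.9 kcal/mol barrier at ωB97M-V/def2-TZVP//B3LYP-D3(BJ)/def2-SVP in the gas phase, in free energy (harmonic, 1 M), above the separated molecules. The Grimme treatment there comes to a 31.0 kcal/mol barrier at ωB97M-V/def2-TZVP//B3LYP-D3(BJ)/def2-SVP in the gas phase, in free energy (low modes after Grimme, 1 M), above the separated molecules.

From where should the count start at all? The two partners can first settle into a complex, and that minimum is a starting point of its own. Starting there, the calculation has a 21.8 kcal/mol barrier at ωB97M-V/def2-TZVP//B3LYP-D3(BJ)/def2-SVP in the gas phase, in electronic energy, above the complex of the two partners. The same start yields a 23.8 kcal/mol barrier at ωB97M-V/def2-TZVP//B3LYP-D3(BJ)/def2-SVP in the gas phase, in free energy (harmonic, 1 atm), above the complex of the two partners, and the Grimme treatment of the low modes gives a 23.4 kcal/mol barrier at ωB97M-V/def2-TZVP//B3LYP-D3(BJ)/def2-SVP in the gas phase, in free energy (low modes after Grimme, 1 atm), above the complex of the two partners.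

Where does the step lead? The step has a -68.4 kcal/mol reaction energy at ωB97M-V/def2-TZVP//B3LYP-D3(BJ)/def2-SVP in the gas phase, in electronic energy, between the separate, relaxed molecules of the two sides. The blind forecast of -52.0 kcal/mol for the reaction energy in electronic energy between the separate, relaxed molecules of the two sides at ωB97M-V/def2-TZVP//B3LYP-D3(BJ)/def2-SVP in the gas phase was 16.4 kcal/mol too high. The path has a -64.8 kcal/mol reaction energy at ωB97M-V/def2-TZVP//B3LYP-D3(BJ)/def2-SVP in the gas phase, in electronic energy, between the minima at the two ends of the path.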